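Start with what you can read off the structures, and keep your eye on what sits at the reacting atoms: `[CH2:8]=[N+:5]=[N-:6].FC(F)(F)Oc1ccc([C:3]#[N:4])cc1>>FC(F)(F)Oc1ccc([C:3]2=[N:4][N:6]=[N:5][CH2:8]2)cc1`. The step drawn here, read from left to right, is a 1,3-dipolar cycloaddition of a diazo compound to a nitrile.

What do you have on the left? Take `[CH2:8]=[N+:5]=[N-:6]`, diazomethane. Its carbon C8 carries two hydrogens and is joined by a double bond to N5, which bears the formal plus charge. N5 is joined by a double bond to the end nitrogen N6, which bears the formal minus charge. Now take `[N:4]#[C:3]c1ccc(OC(F)(F)F)cc1`, a nitrile. Its carbon C3 carries a benzene ring, and on that ring, para to C3, stands a trifluoromethoxy group, bonded through its oxygen. N4, at the other end of the triple bond, carries no substituent.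

Which atoms meet? C8 meets C3, and N6 meets N4, so two new bonds form: C8-C3 and N6-N4. No bond breaks as drawn. C8-N5 drops to a single bond. C3-N4, a triple bond on the left, is a double bond on the right. N5-N6 is drawn as a double bond on both sides. C3, N4, N6, N5 and C8 are the ring of five atoms at the saddle point.

What does `FC(F)(F)Oc1ccc([C:3]2=[N:4][N:6]=[N:5][CH2:8]2)cc1` have that neither starting molecule had? It has a five-membered ring of two carbons and three nitrogens in a row, and the formal charges are gone. C3 now bears the benzene ring as its one substituent, and C8 is a ring methylene carbon.

Gas phase, electronic energies, barriers from the separated molecules; the geometries come from B3LYP-D3(BJ)/def2-SVP. This step's barrier is 17.9 kcal/mol at B3LYP-D3(BJ)/def2-SVP and 21.5 kcal/mol at ωB97M-V/def2-TZVP: it moves by +3.6 kcal/mol. That move has a median of +3.5 kcal/mol in its class (44 steps computed alike) and runs from +2.9 kcal/mol to +6.3 kcal/mol in eight of ten: this step lies inside that span. For a next step of this class computed alike: add the class's median to the barrier at B3LYP-D3(BJ)/def2-SVP and allow for 2.8 kcal/mol: in eight of ten or more of these steps the sum lay that near the barrier at ωB97M-V/def2-TZVP. For this step too the sum came within the allowance: 21.4 kcal/mol, 0.1 kcal/mol from its barrier at ωB97M-V/def2-TZVP; with nothing added the two barriers lie 3.6 kcal/mol apart; this step is one of the 44 steps counted.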